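`COC(=O)C[N+:2]([BH-:9](C)C)=[CH2:8]`

Two methyl groups and the hydrogen H9 sit on the boron atom B9 in the reaction `COC(=O)C[N+:2]([BH-:9](C)C)=[CH2:8]>>COC(=O)C[N:2]([B:9](C)C)[CH3:8]`, and the fourth bond of B9 goes to the nitrogen atom N2. N2 carries three groups: B9, the methylene end C8, joined to it by a double bond, and a methylene group that links it to the carbonyl carbon of a methyl ester. C8 bears two hydrogens and no further substituent. The reactant is one neutral molecule with two formal charges, positive on N2 and negative on B9. B9 and C8 are both attached to N2 and share no bond with each other. The hydrogen H9 moves from B9 to C8 within this one molecule, with no second partner: in the same step the B9-H9 bond breaks, the H9-C8 bond forms, and C8-N2 drops to a single bond. The product is an uncharged aminoborane in which C8 is a methyl group on N2 and B9 is three-coordinate.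

The numbers of 37 reactions of our own computing, each, as drawn, a hydride shift from boron to carbon in the Lewis adduct of a borane and an imine, stand together on a card (a summary in numbers, counted over reactions of one class) of this reaction's class; they all start from the adduct of borane or dimethylborane and an imine of formaldehyde, and have their barrier counted from that adduct, not from the free reactants. At ωB97M-V/def2-TZVP//B3LYP-D3(BJ)/def2-SVP in the gas phase, all energies are electronic; a barrier counts from the minimum at the reactant end of the path. Half of the card's barriers lie under 25.5 kcal/mol, half over it; the middle eight tenths reach from 22.3 kcal/mol to 27.5 kcal/mol. With each member left out in turn, the median of the others misses its barrier by 1.9 kcal/mol on the mean and comes within two kcal/mol for 68% of them. For this reaction, left out of the count, the card says 25.4 kcal/mol. This reaction's barrier from the calculation itself is 25.8 kcal/mol. Held against the range that eight in ten of the card's barriers fill, this barrier lies inside it. The estimate missed by 0.4 kcal/mol, too low; that is smaller than the card's mean error of 1.9 kcal/mol. At the saddle point, in eight of ten of the card's reactions H9-C8 measures between 1.89 Å and 2.07 Å; the card's estimate is 1.96 Å, the calculated length 1.94 Å; in eight of ten of the card's reactions B9-H9 measures between 1.25 Å and 1.27 Å; the card's estimate is 1.26 Å, the calculated length 1.28 Å.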